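What happens to the atoms in this step, and what should I allow for when I estimate the barrier of a next step of its class?

Start from the groups that sit on the reacting atoms, and read them off the reaction as drawn: `CC(=O)/[CH:6]=[N+:7](\C)[CH2-:2].NC(=O)[CH:3]=[CH2:1]>>CC(=O)[C@@H:6]1[N:7](C)[CH2:2][CH2:1][C@H:3]1C(N)=O`.

The step drawn here, read from left to right, is a 1,3-dipolar cycloaddition of an azomethine ylide to an alkene.

Take the azomethine ylide `[CH2-:2]/[N+:7](C)=[CH:6]/C(C)=O`. C6 carries an acetyl group and one hydrogen, and a double bond joins it to N7. N7 bears the formal positive charge and a methyl group. Its third neighbour, C2, is a methylene carbon with the formal negative charge. The chain C6, N7, C2 therefore has the acetyl group at one end and two hydrogens at the other.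

Now take the alkene `[CH2:1]=[CH:3]C(N)=O`. C3 carries a primary amide group and one hydrogen, and C1 is the methylene end of the double bond, with two hydrogens and no other group.

Match the ends across the arrow. Two bonds form between the two molecules: C6-C3 forms, linking the acetyl-bearing carbon to the amide-bearing carbon, and C2-C1 forms, linking the two methylene ends. C3-C1 and C6-N7 each drop to a single bond. The saddle point between these structures has the exo shape.

The product `CC(=O)[C@H]1[C@H](C(N)=O)CCN1C` holds a new five-membered ring of four carbons and one nitrogen. The acetyl and amide groups stand on neighbouring ring carbons, each of which keeps one hydrogen and is now a stereocentre. Two methylene groups lie side by side in the ring, and the nitrogen, which keeps its methyl group, bears no formal charge.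

The geometries come from B3LYP-D3(BJ)/def2-SVP; the barriers, electronic energies in the gas phase, count from the complex of the two partners. Counted from the separated molecules this step's barrier at B3LYP-D3(BJ)/def2-SVP is negative, -8.9 kcal/mol: the two first bind to a complex 10.7 kcal/mol below them, and the saddle point still lies below where they started; so the barriers here count from that complex. Keep basis-set superposition in mind: with a double-zeta basis, partners that sit close use each other's basis functions, so the complex and the saddle point both come out a few kcal/mol too low relative to the separated molecules. 1.8 kcal/mol at B3LYP-D3(BJ)/def2-SVP, 3.7 kcal/mol at ωB97M-V/def2-TZVP: this step's barrier moves by +1.9 kcal/mol between the two. Of its class 308 steps are computed alike: for them that move has a median of +1.5 kcal/mol, and eight of ten lie between +0.4 kcal/mol and +2.5 kcal/mol: this step lies inside that span. The barrier at B3LYP-D3(BJ)/def2-SVP with the class's median added came within 1.1 kcal/mol of the barrier at ωB97M-V/def2-TZVP in eight of ten or more of these steps: allow for as much on a next step of the class. For this step the sum is 3.3 kcal/mol and the barrier at ωB97M-V/def2-TZVP 3.7 kcal/mol: 0.4 kcal/mol apart, within the allowance; with nothing added the two barriers lie 1.9 kcal/mol apart; this step is itself among the 308 steps counted.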